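All right, everybody, eyes on the board: `CC[C:5]1=[CH:4][C@H:8]([B:6](C)C)[CH:7]=[CH:1]1>>CC[C:5]1=[CH:1][C@@H:7]([B:6](C)C)[CH:8]=[CH:4]1`. Start on the left side of the arrow and read off what sits where. The ring has five carbon atoms. C8 carries the boron atom B6, and B6 in turn holds two methyl groups. The ring neighbours of C8 are C7 and C4. You will see that C7 is double-bonded to C1, and that C4 is double-bonded to C5. C5 carries the ethyl group, and it is also bonded to C1, which closes the ring. Count the hydrogens as well: C1, C4, C7 and C8 carry one each, and C5 carries none.

Now look to the right of the arrow. The ethyl group is on C5 again, and the two methyl groups are on B6 again. B6, however, sits on C7. Compare the two sides and you can name the bonds that must change. B6-C7 forms. B6-C8 breaks. C8-C4 rises to a double bond. C1-C5 rises to a double bond. C7-C1 drops to a single bond. C5-C4 drops to a single bond.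

As drawn, from left to right, this step is a [1,5]-sigmatropic shift of a boryl group around a cyclopentadiene ring. The two sides of this step are mirror images of one molecule, which a drawing without stereo marks does not show: the step is degenerate.

You need two conventions before we walk along the path. For the bonds: by bond order is meant the Wiberg bond order in the IAO basis, by charge the IAO charge. For the energies: unless something else is named, an energy here is an electronic energy at B3LYP-D3(BJ)/def2-SVP in the gas phase, and a barrier is counted from the minimum at the reactant end of the path. Along the path the bonds change in one stage.

Now watch B6 and its contacts with C7 and C8. At 1% of the stretch of the path in which the bonds change the electronic energy at B3LYP-D3(BJ)/def2-SVP in the gas phase is 0.6 kcal/mol above the minimum at the reactant end of the path, with B6-C7 at 2.19 Å (bond order 0.18), B6-C8 at 1.62 Å (0.84).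

Where on the way does the transition state lie? The transition state lies at 50% of the stretch of the path in which the bonds change. Judged by how far the bond changes have come at the transition state, 50% on average (under 40% early, over 60% late), the transition state is central; the per cent of the stretch says where it lies on the way, which is another measure.

How high is the barrier? The computed answer is a barrier in electronic energy above the minimum at the reactant end of the path at B3LYP-D3(BJ)/def2-SVP in the gas phase that comes to 4.6 kcal/mol. Next to it stands a barrier in electronic energy above the minimum at the reactant end of the path at ωB97M-V/def2-TZVP//B3LYP-D3(BJ)/def2-SVP in the gas phase that comes to 4.4 kcal/mol.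

And where do you find B6-C7 and B6-C8 towards the other end of the stretch? At 99% of the stretch of the path in which the bonds change the electronic energy at B3LYP-D3(BJ)/def2-SVP in the gas phase is 0.8 kcal/mol above the minimum at the reactant end of the path, with B6-C7 at 1.62 Å (bond order 0.84), B6-C8 at 2.19 Å (0.18). For the step as a whole you get a 0.0 kcal/mol reaction energy in electronic energy between the minima at the two ends of the path at B3LYP-D3(BJ)/def2-SVP in the gas phase.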